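Which bonds change when this bicycle gives off dinitrogen, and how is its barrier to be read?

Start from the reaction as drawn, where the groups around the reacting atoms can be read straight off: `CCS[C@H]1C[C@@H:2]2[CH:6]=[N:1][C@@:3]1(C)[N:7]=[N:4]2>>CCS[C@H]1C[CH:2]=[CH:6][N:1]=[C:3]1C.[N:4]#[N:7]`. The step drawn here, read from left to right, is a retro-Diels-Alder loss of dinitrogen from the bicyclic adduct of an azine and an alkene.

C3 carries a methyl group, and its other three bonds go to N1, to N7 and to the ring carbon that bears the ethylthio group, so the sulfur stands two bonds away from C3. C2 carries a hydrogen, and its other three bonds go to C6, to N4 and to a methylene carbon. That methylene carbon links C2 to the carbon with the ethylthio group. C6 carries one hydrogen and is doubly bonded to N1, while N7 and N4 are doubly bonded to each other.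

The reactant is a bicycle with C2 and C3 as its bridgeheads. Three bridges of two atoms each run between them: C6 and N1, then N4 and N7, then the methylene carbon and the sulfur-bearing carbon. Any two of these bridges make a six-membered ring with the bridgeheads.

Two bonds break, C3-N7 and N4-C2, and no bond forms as drawn. Those two are the links that tie the nitrogen bridge to the bridgeheads. N7-N4 rises to a triple bond, and that pair of atoms leaves as dinitrogen. C3-N1 rises to a double bond, C2-C6 rises to a double bond, and C6-N1 drops to a single bond.

The other product is one six-membered ring of five carbons and one nitrogen, in which C3 bears its methyl group beside its new double bond to N1, and C2 bears its hydrogen beside its new double bond to C6.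

B3LYP-D3(BJ)/def2-SVP for energies, geometries and harmonic frequencies alike, an ideal gas at 298.15 K and 1 atm; in this class one molecule passes through the saddle point, and barriers count from the reactant at its lowest located minimum. A Gibbs free energy of activation adds to the electronic barrier the changes in zero-point energy, thermal enthalpy and, times minus the temperature, entropy. This reaction's barrier: 8.6 kcal/mol in electronic energy, 5.4 kcal/mol in free energy; the correction is -3.2 kcal/mol. The entropy term alone comes to -1.5 kcal/mol: a single molecule keeps its translation and nearly all its rotation on the way to the saddle point. In the 214 reactions counted for this class the median correction is -2.2 kcal/mol, four in five from -2.4 kcal/mol to -1.9 kcal/mol; here it lies under that range. A margin of 0.3 kcal/mol around the electronic barrier less 2.2 kcal/mol took in at least four in five of these reactions: keep it for a further reaction. Here: 6.4 kcal/mol with the median correction, 5.4 kcal/mol by the calculation: 1.0 kcal/mol apart, outside the margin.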